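A: The forecaster thought at once of two hydrogen atoms leaving carbons that share only a nitrogen. The starting amine is `CN1CC(O)C1`, and with labels it reads `OC1C[N:9]([CH3:7])[CH2:3]1`.

B: Read me the connectivity as drawn.

A: N9 sits in a four-membered ring and carries the methyl carbon C7. C3 is a ring carbon bonded to N9. H7 stands on C7 and H3 stands on C3. C7-H7 breaks, C3-H3 breaks, and H7-H3 forms. The reacting atoms form a ring of five atoms at the saddle point.

B: And what is left of the amine?

A: The drawn product is `[CH2-:7][N+:9]1=[CH:3][C@@H](O)C1`, with a formal negative charge on C7 and a formal positive charge on N9, beside `[H][H]`.

B: How did the forecaster get from that drawing to a position on the path?

A: The forecaster judged the charged product to be high in energy. It reasoned that the step should therefore run strongly uphill. The transition state was expected to look like the products, with both bonds from carbon to hydrogen largely broken.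

B: And the new bond between the hydrogens?

A: The forecaster expected the two hydrogens to have drawn close to their final separation already at the saddle point. C3-H3 should, in the forecaster's view, be clearly stretched there.

B: What about help from the neighbouring groups?

A: The forecaster thought the nitrogen lone pair would steady the developing positive character at C3. It reasoned that the hydroxyl group would do little for C7. The forecaster argued that the cost should be close to breaking two such bonds outright, and that the new bond and the new bonding to nitrogen would repay it only in part. A high barrier was expected on that reasoning.

B: Then the geometry. Where do the three distances stand?

A: The calculation starts from a C7-H7 distance of 1.12 Å at the reactant end of the path and a C3-H3 distance of 1.12 Å. At the saddle point it gives H7-H3 at 0.94 Å and C7-H7 at 1.67 Å and C3-H3 at 1.75 Å at the transition state. The hydrogen molecule ends with an H7-H3 distance of 0.77 Å at the product end of the path.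

B: Do the bond orders speak to the same bonds?

A: A convention is needed here: bond orders are Wiberg bond orders in the IAO basis and charges are IAO charges, at B3LYP-D3(BJ)/def2-SVP. The calculation finds that the three forming and breaking bonds have made 64% of their change in bond order on average at the transition state. Between the two breaking bonds, the bond order of C7-H7 at the transition state, 0.35, and that of C3-H3, 0.32, are about the same.

B: Does nitrogen take part?

A: The calculation gives C7-N9 with a bond order of 1.30 at the transition state and N9-C3 with a bond order of 1.24.

B: How do the changes spread along the path?

A: According to the calculation, along the path the bonds change in one stage.

B: Now the energies. What is the convention?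

A: For all of them, barriers are counted from the minimum at the reactant end of the path; unless something else is named they are given in electronic energy, in the gas phase, at ωB97M-V/def2-TZVP//B3LYP-D3(BJ)/def2-SVP. The calculation gives a barrier of 72.8 kcal/mol in electronic energy above the minimum at the reactant end of the path at ωB97M-V/def2-TZVP//B3LYP-D3(BJ)/def2-SVP in the gas phase.

B: And the far end of the path?

A: There the calculation gives a reaction energy of 58.1 kcal/mol in electronic energy between the minima at the two ends of the path at ωB97M-V/def2-TZVP//B3LYP-D3(BJ)/def2-SVP in the gas phase.

B: Do the other functionals speak on the same geometry?

A: They do: on this one geometry the barrier in electronic energy above the minimum at the reactant end of the path in the gas phase comes to 65.8 kcal/mol at B3LYP-D3(BJ)/def2-SVP, 73.1 kcal/mol at M06-2X/def2-TZVP and 72.8 kcal/mol at ωB97M-V/def2-TZVP.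

B: Take the guesses one by one. The height?

A: On the energy, the blind forecast of 95.0 kcal/mol for the barrier in electronic energy above the minimum at the reactant end of the path at ωB97M-V/def2-TZVP//B3LYP-D3(BJ)/def2-SVP in the gas phase came out 22.2 kcal/mol too high.

B: The place of the saddle point?

A: On that item, the blind forecast that the transition state would be late holds: this is a late transition state.

B: The distance between the two hydrogens?

A: For the new bond, the blind forecast of 0.95 Å for H7-H3 at the transition state came out 0.01 Å too long, which counts as a hit.

B: And the ring carbon's bond to hydrogen?

A: For that bond, the forecast of 1.55 Å for C3-H3 came out 0.20 Å too short.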